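Student: How high is the barrier for this step, `c12c(C(/[CH:5]=[CH:6]/c3cccc4ccccc34)=O)ccc(OC)c2C=CC(C)(C)O1.[cH:3]1[cH:1][cH:2]o[cH:7]1>>c1cc(OC)c2c(c1C([C@@H:5]1[C@@H:2]3O[C@@H:7]([CH:3]=[CH:1]3)[C@H:6]1c1cccc3c1cccc3)=O)OC(C)(C)C=C2`, and how long are C6-C7 and C5-C2 in the transition state?

Tutor: On seeing these structures, the forecaster thought that the furan would be a poor diene. The forecaster was given the structures, the changing bonds, the method and what was asked, but no number. It reasoned that the furan would have to give up the stabilisation of its ring. The forecaster judged that the alkene of the substrate would be only moderately activated. It reasoned that the ketone should pull on C5-C6, but that the electron-rich ring beside the carbonyl should weaken that pull. The forecaster thought that the naphthyl group on C6 would add hindrance and would lose its conjugation with the alkene. It concluded that all of this should push the barrier up.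

The forecaster then turned to the geometry. It reasoned that the polarisation of the enone should make C6 the electrophilic end of the alkene. It expected C7 of the furan to attack there first. The forecaster pictured negative charge gathering on C5, where the carbonyl should stabilise it. It thought that positive charge would spread over the furan ring and its oxygen. The forecaster expected C6-C7 to be clearly more advanced at the saddle point and C5-C2 to be clearly the longer bond. It judged that the naphthyl group should moderate this unevenness and should not reverse it.

Now let us turn to the calculation, one question after the other.

The reaction is a Diels-Alder reaction.

The origin of both geometries and energies is OrbMol v2, a neural network potential. The potential approximates ωB97M-V/def2-TZVPD. A small network trained on related steps at the potential's target DFT level corrected geometries and energies alike.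

Here barriers count from the partners' complex, as gas-phase electronic energy.

For this step the calculation returns a 24.2 kcal/mol barrier. The blind guess of 27.0 kcal/mol for the barrier lies 2.8 kcal/mol over the calculated value. Beside it stands a -5.3 kcal/mol reaction energy from start to end of the path. Only one starting conformer and arrangement of the partners was followed.

Next, look at the drawn product. C6-C7 and C5-C2 are new bonds there, C5-C6, C7-C3 and C1-C2 are single bonds, and C3-C1 is a double bond. To see how these bonds look at the transition state, we need one definition. The charges and the Wiberg bond orders are from GFN2-xTB.

The new bonds show C6-C7 with a bond order of 0.38 at the saddle point and C5-C2 with a bond order of 0.34. The alkene of the substrate appears as C5-C6 with a bond order of 1.38. Inside the furan ring the picture holds C7-C3 with a bond order of 1.29, C3-C1 with a bond order of 1.56 and C1-C2 with a bond order of 1.30.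

That leaves the lengths you asked about. For comparison, the finished bonds appear as C6-C7 at 1.57 Å at the product end and C5-C2 at 1.57 Å in the path's last minimum. Next comes C6-C7 at 2.09 Å at the saddle point. The forecast of 2.05 Å for C6-C7 is 0.04 Å shorter than the calculated value. The partner bond in the computed structure has C5-C2 measuring 2.13 Å in the transition state. The guess of 2.50 Å for C5-C2 is 0.37 Å longer than the calculated value. The carbonyl group on the alkene lies away from the diene (exo), and the other approach is not told here.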